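`Cl[C:9]([CH:2]=[C:1]=[O:6])=[O:7].C[Si](C)(C)[C:8]#[CH:4]>>C[Si](C)(C)[c:8]1[o:7][c:9](Cl)[cH:2][c:1](=[O:6])[cH:4]1`

`Cl[C:9]([CH:2]=[C:1]=[O:6])=[O:7].FC(F)(F)[C:8]#[CH:4]>>FC(F)(F)[c:8]1[o:7][c:9](Cl)[cH:2][c:1](=[O:6])[cH:4]1`

One class holds both reactions shown: taken from left to right as drawn, either one is a [4+2] cycloaddition of an alpha-oxoketene with an alkyne to a 4H-pyran-4-one.

The single change between the two reactions is the group on C8: a trimethylsilyl group in the trimethylsilyl member, a trifluoromethyl group in the trifluoromethyl member. The left-hand side of each holds two molecules. One is the same alpha-oxoketene in both, with O6 double-bonded to the ketene carbon C1, C1 double-bonded to C2, and C2 bonded to the acyl carbon C9, which bears chlorine and O7. The other is a terminal alkyne, C8 triply bonded to C4, with hydrogen on C4. The right-hand side holds one molecule, a six-membered ring of O7, C8, C4, C1, C2 and C9, with O6 as the carbonyl oxygen on C1 and chlorine on C9. Two bonds form in both members: O7-C8 and C1-C4. No connection between atoms is lost. With the ring written in localised bonds, O7-C9 drops to a single bond, C2-C1 drops to a single bond, and C9-C2 rises to a double bond. C8-C4 is triple on the left-hand side and double on the right-hand side. The changed group is bonded directly to C8, an atom whose bonds change, on each side: to the alkyne carbon on the left, and to the ring carbon joined to O7 and C4 on the right.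

Either member's reaction energy is a difference between the separate, relaxed molecules of the two sides: right-hand side less left-hand side; two reaction energies within 1.0 kcal/mol of each other are too close to call; otherwise the more negative one is named as the lower; the four numbers rest on the structures optimised in the gas phase; only the medium changes; the reaction energies stay electronic and at B3LYP-D3(BJ)/def2-SVP.

Taken in the gas phase, the reaction energy is -44.6 kcal/mol in the trimethylsilyl member's case and -52.6 kcal/mol in the trifluoromethyl member's, so that the trifluoromethyl member lies 8.0 kcal/mol lower.

In a conductor-like polarizable continuum model of toluene the reaction energy of the trimethylsilyl member is -44.0 kcal/mol and that of the trifluoromethyl member -51.8 kcal/mol; the difference comes to 7.8 kcal/mol, and the lower value belongs to the trifluoromethyl member.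

Run the trifluoromethyl member's reaction forwards and the trimethylsilyl member's backwards, on paper: the energy of that exchange is the trifluoromethyl member's reaction energy less the trimethylsilyl member's.

The trimethylsilyl member's reaction energy shifts by +0.6 kcal/mol between the gas phase and the conductor-like model of toluene; the trifluoromethyl member's shifts by +0.8 kcal/mol; the difference between the two changes by 0.2 kcal/mol, from -8.0 kcal/mol to -7.8 kcal/mol.

For this class the count runs over 333 pairs, which draw on 229 reactions: by size, reaction energies shift by 0.6 kcal/mol in the median and differences change by 0.2 kcal/mol; eight in ten differences change by no more than 0.5 kcal/mol; ranking is possible in the gas phase for 217 pairs: in the conductor-like model of toluene the ranking comes out the same in 207, opposite in none, too close to call in 10; this pair was itself counted.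

For one more pair from the class, the difference in the conductor-like model of toluene can be put equal to the one in the gas phase, a rule that is off by 0.5 kcal/mol or less eight times out of ten; in 207 of the 217 ranked pairs the lower member stays the same; the 0.2 kcal/mol of a difference compares with 0.6 kcal/mol for a reaction energy on its own: at least double; agreement between the two settings is counted; the accuracy of the continuum model is a separate matter.

In this pair the difference changes by 0.2 kcal/mol, within the rule's 0.5 kcal/mol; the trifluoromethyl member stays the lower member, in the gas phase and in the conductor-like model of toluene.

How often such an estimate holds was counted on some computed cases of the class; for further cases it may hold less often.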